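Student: What has to happen between `[H]/N=C(\N)[N@H+]([O-])CC` and `[H][H]` for ethane to come off, and how high is the barrier?

Tutor: Read the drawing before anything else. In `[H]/N=C(\N)[N@H+:8]([O-:2])[CH2:3]C` the nitrogen N8 carries a formal positive charge and four neighbours: the oxide oxygen O2 with its formal negative charge, a hydrogen, the methylene carbon C3 of an ethyl group, and the carbon of an amidine unit that also holds an amino group and an imine nitrogen. The other reactant is dihydrogen, Ha bonded to Hb. The products are `C[CH3:3]` and `[H]/N=C(\N)[NH:8][OH:2]`. Two bonds form and two break. C3-Ha forms and O2-Hb forms; C3-N8 breaks and Ha-Hb breaks. The reacting atoms O2, N8, C3, Ha and Hb make a ring of five atoms at the transition state.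

From the structures alone, the forecaster reasoned that Ha would have to stay near Hb and would therefore reach C3 from the side of the departing nitrogen. It thought such a front-side substitution at a saturated carbon should be costly. The forecaster judged that dihydrogen would get no help except from the basic oxide oxygen. It expected a strongly favourable product side to take something off the barrier, and it expected the barrier to stay very high all the same. The forecaster argued that the amidine group should make N8 a better leaving group, because the lone pair released on nitrogen would conjugate into the neighbouring double bond. It also reasoned that the ethyl carbon would need to loosen into a flattened, cation-like fragment. It therefore expected a heavily stretched C3-N8 and a fairly long C3-Ha contact. By change in bond order, the breaking bond should be further along than the forming one.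

The RGD1 data set gives the saddle point and the energies: electronic energies at B3LYP-D3/TZVP in the gas phase, each side as the set optimised it, each molecule on its own. Ours, on the set's geometries, are the bond orders (Wiberg, IAO basis) and the IAO charges, at B3LYP-D3(BJ)/def2-SVP. The set assigned the saddle point to this reaction with a trained classifier, and it reports no path followed from it at a DFT level.

Now look at the geometry of the five-atom ring. The optimised saddle point has C3-Ha at 1.80 Å and O2-Hb at 1.54 Å and C3-N8 at 2.33 Å and Ha-Hb at 0.83 Å at the transition state. For the breaking bond to nitrogen, the forecast of 2.30 Å for C3-N8 is 0.03 Å shorter than the calculated value and counts as a hit. The forecast of 1.65 Å for C3-Ha is 0.15 Å shorter than the calculated value and counts as a hit.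

How far has each bond come? Among the breaking bonds, C3-N8 has made 63% of its change in bond order, and Ha-Hb has made 31% of its change in bond order. Among the forming ones, C3-Ha has made 25% of its change in bond order, and O2-Hb has made 27% of its change in bond order. The forecast that C3-N8 would be further along than C3-Ha at the transition state holds: C3-N8 is further along than C3-Ha at the transition state; by the shares of their change, 63% for C3-N8 and 25% for C3-Ha. Over the whole ring, the four forming and breaking bonds have made 36% of their change in bond order on average, and the saddle point is early.

Only now the energies. The calculation finds a barrier of 45.6 kcal/mol above the separate reactants. On that height, the blind forecast of 75.0 kcal/mol for the barrier lies 29.4 kcal/mol over the calculated value. Comparing the two sides yields a -31.5 kcal/mol reaction energy. For the way back there is a reverse barrier above the separate products that comes to 77.2 kcal/mol. A second calculation, at the more reliable ωB97M-V/def2-TZVP//B3LYP-D3(BJ)/def2-SVP and with each molecule at its lowest located minimum, gives this step a forward barrier of 54.7 kcal/mol.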